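Propene, `C[CH:9]=[CH2:2]`, carries a methyl group and a hydrogen on C9, and C2 is its methylene end. The partner, `C=[CH:8][N:7](N)O`, has on C8 a hydrogen and a terminal methylene joined by a double bond; C8 is also bonded to N7, which bears an amino group and a hydroxy group. The reaction as drawn is `C[CH:9]=[CH2:2].C=[CH:8][N:7](N)O>>C=[CH:8][CH:9](C)[CH2:2][N:7](N)O`.

In this step a carbon-carbon bond forms, a carbon-nitrogen bond forms, a carbon-nitrogen bond breaks and a carbon-carbon double bond becomes a single bond; the steps of its class, steps that start from two molecules, taken from a public data set and computed anew, all share this pattern of bonds between the same elements. The class takes in which changing bonds share an atom and leaves out all else in a structure; in size the members go up to 10 non-hydrogen atoms.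

What becomes of the two molecules? N7-C8 breaks, and the two parts it leaves add across the double bond of propene: C9-C8 forms, C2-N7 forms, and C9-C2 drops to a single bond. At the saddle point the reacting atoms C9, C2, N7 and C8 form a ring of four atoms.

What is new in the product? `C=[CH:8][CH:9](C)[CH2:2][N:7](N)O` is one open chain with two new bonds. C9 now bears a vinyl group through C8, next to its methyl group and hydrogen. C2 is now a methylene link between C9 and N7. C8 has exchanged N7 for C9, and N7 has exchanged C8 for C2.

Gas phase, electronic energies, barriers from the separated molecules; the geometries come from B3LYP-D3(BJ)/def2-SVP.

At B3LYP-D3(BJ)/def2-SVP this step's barrier is 56.3 kcal/mol, at ωB97M-V/def2-TZVP 60.5 kcal/mol: a move by +4.2 kcal/mol. Eight of ten of the 217 steps of its class computed alike show a move between +2.1 kcal/mol and +5.5 kcal/mol, with a median of +3.7 kcal/mol: this step lies inside that span. For a next step of this class computed alike, add the class's median to its barrier at B3LYP-D3(BJ)/def2-SVP and allow 1.8 kcal/mol either way for the barrier at ωB97M-V/def2-TZVP: eight of ten or more of the counted steps lay inside. Taken as it is, this step's barrier at B3LYP-D3(BJ)/def2-SVP misses the one at ωB97M-V/def2-TZVP by 4.2 kcal/mol; the class's median added gives a sum of 60.0 kcal/mol, 0.5 kcal/mol away: within the allowance. This step is one of the 217 steps counted.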